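The structures as drawn, `N#CC[C:3]#[N+:2][S-:9].COC(=O)[C:1](SC)=[CH2:8]>>COC(=O)[C@@:1]1(SC)[C:3](CC#N)=[N:2][S:9][CH2:8]1`, place a cyanomethyl group on the nitrile carbon C3 and both a methyl ester group and a methylthio group on the alkene carbon C1. As drawn, from left to right, this step is a 1,3-dipolar cycloaddition of a nitrile sulfide to an alkene. In the nitrile sulfide, the chain of reacting atoms runs from C3 through N2 to S9: C3 is triple-bonded to N2, N2 carries a formal positive charge, and S9, the terminal atom, carries a formal negative charge. The cyanomethyl group on C3 is a methylene carbon linked to a cyano group, and this cyano group takes no part in the bond changes as drawn. In the alkene, C1 is double-bonded to C8. C8 is a methylene end with two hydrogens, whereas C1 has no hydrogen: its two substituents are attached through the carbonyl carbon of the ester and through the sulfur of the methylthio group. This sulfur is distinct from S9 and keeps its two bonds to carbon as drawn. The labels pair the ends of the two molecules: C3 meets C1, and S9 meets C8. Two bonds form: C3-C1 and S9-C8. In the same step, C3-N2 drops to a double bond and C1-C8 drops to a single bond. The bond between nitrogen and sulfur stays in place. The product holds a new five-membered ring of three carbons, one nitrogen and one sulfur. In it, C1 is a stereocentre bearing the ester group, the methylthio group, C3 and C8; C3 bears the cyanomethyl group and a double bond to N2; S9 is bonded to N2 and C8, and the formal charges on N2 and S9 are gone. Geometries from B3LYP-D3(BJ)/def2-SVP; on them electronic energies in the gas phase, barriers from the complex of the two partners. Counted from the separated molecules this step's barrier at M06-2X/def2-TZVP is negative, -0.1 kcal/mol: the two first bind to a complex 11.7 kcal/mol below them, and the saddle point still lies below where they started; so the barriers here count from that complex. -1.6 kcal/mol: by so much this step's barrier moves from M06-2X/def2-TZVP, 11.6 kcal/mol, to ωB97M-V/def2-TZVP, 10.0 kcal/mol. The class's own record, 667 steps computed alike: a median move of -0.9 kcal/mol, eight of ten from -1.5 kcal/mol to -0.3 kcal/mol: this step lies under the lower end of that span. A next step of this class computed alike: its barrier at M06-2X/def2-TZVP plus the class's median, give or take 0.6 kcal/mol, is what to expect at ωB97M-V/def2-TZVP: it held in eight of ten or more of these steps. On this step itself 11.6 kcal/mol with the median added gives 10.7 kcal/mol, 0.7 kcal/mol from the 10.0 kcal/mol at ωB97M-V/def2-TZVP: outside that allowance; without the median added the miss is 1.6 kcal/mol; this step is itself among the 667 steps counted.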